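The reaction `CC(=O)OC[C:1]1=[CH:5][CH:8]=[C:11](C)[CH2:3][CH2:7]1.Cl[C:6]#[CH:13]>>CC(=O)OC[c:1]1[cH:5][cH:8][c:11](C)[cH:3][cH:7]1.Cl[CH:6]=[CH2:13]` asks for two new bonds, H3-C13 and H7-C6, and for the loss of two others, H3-C3 and C7-H7. Both hydrogens leave neighbouring atoms of the six-membered ring in `CC(=O)OC[C:1]1=[CH:5][CH:8]=[C:11](C)[CH2:3][CH2:7]1`. C7 and C3 are the two saturated ring carbons: C7 is bonded to C1, which carries the ester side chain, and C3 is bonded to C11, which carries the methyl group. The hydrogens arrive at the two carbons of the triple bond in `[CH:13]#[C:6]Cl`: the former H7 on C6, which bears the chlorine, and the former H3 on C13. In `[CH2:13]=[CH:6]Cl`, C13-C6 is a double bond, and in `CC(=O)OCc1ccc(C)cc1` all six ring atoms are unsaturated. As drawn, from left to right, this step is a transfer of two hydrogens from a cyclohexadiene to an alkyne, drawn as one step.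

How high is the barrier of this step, and what does that number mean? Which kind of energy is quoted, and from where is it counted? Unless something else is named, barriers are counted from the separated molecules and given in electronic energy, in the gas phase, at ωB97M-V/def2-TZVP//B3LYP-D3(BJ)/def2-SVP. The calculation sets the saddle point at a barrier of 31.8 kcal/mol above the separated molecules, in electronic energy at ωB97M-V/def2-TZVP//B3LYP-D3(BJ)/def2-SVP in the gas phase.

Zero-point energy is the energy of vibration that remains in a molecule at absolute zero. This term places the saddle point at a barrier of 29.2 kcal/mol above the separated molecules, in electronic energy with zero-point energy at ωB97M-V/def2-TZVP//B3LYP-D3(BJ)/def2-SVP in the gas phase. Thermal corrections enter next, and the saddle point carries a barrier of 28.6 kcal/mol above the separated molecules, in enthalpy at ωB97M-V/def2-TZVP//B3LYP-D3(BJ)/def2-SVP in the gas phase. One further correction yields a barrier of 40.9 kcal/mol above the separated molecules, in free energy (harmonic, 1 atm) at ωB97M-V/def2-TZVP//B3LYP-D3(BJ)/def2-SVP in the gas phase. The treatment of the low modes is the next variable, and it brings a barrier of 41.1 kcal/mol above the separated molecules, in free energy (low modes after Grimme, 1 atm) at ωB97M-V/def2-TZVP//B3LYP-D3(BJ)/def2-SVP in the gas phase. The standard state remains, and the harmonic treatment there yields a barrier of 39.0 kcal/mol above the separated molecules, in free energy (harmonic, 1 M) at ωB97M-V/def2-TZVP//B3LYP-D3(BJ)/def2-SVP in the gas phase. Its low-mode counterpart is a barrier of 39.2 kcal/mol above the separated molecules, in free energy (low modes after Grimme, 1 M) at ωB97M-V/def2-TZVP//B3LYP-D3(BJ)/def2-SVP in the gas phase.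

All of these numbers share one starting point. The two partners also meet in a complex, the minimum at the reactant end of the path, and this minimum is a starting point of its own. The saddle point then stands at a barrier of 37.6 kcal/mol above the complex of the two partners, in electronic energy at ωB97M-V/def2-TZVP//B3LYP-D3(BJ)/def2-SVP in the gas phase. Its free-energy counterpart is a barrier of 36.1 kcal/mol above the complex of the two partners, in free energy (harmonic, 1 atm) at ωB97M-V/def2-TZVP//B3LYP-D3(BJ)/def2-SVP in the gas phase. How far apart do the two starting points lie?

Counted from the complex of the two partners the barrier in electronic energy at B3LYP-D3(BJ)/def2-SVP in the gas phase is 8.4 kcal/mol higher than counted from the separated molecules. One caution: in a basis of this size each partner borrows the other's basis functions once the two are close, which lowers the complex and the transition state by a few kcal/mol against the separated molecules (basis-set superposition).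

And where does the step lead? The path shows a reaction energy of -58.1 kcal/mol between the minima at the two ends of the path, in electronic energy at B3LYP-D3(BJ)/def2-SVP in the gas phase. The step ends at a reaction energy of -53.9 kcal/mol between the minima at the two ends of the path, in electronic energy at ωB97M-V/def2-TZVP//B3LYP-D3(BJ)/def2-SVP in the gas phase.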